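In `CC(C)(C)/[C:3](=[CH:1]/[CH:5]=[N:6]/C)[O:4][C:7](C)=O>>CC(C)(C)[C:3](/[CH:1]=[CH:5]\[N:6](C)[C:7](C)=O)=[O:4]` the bond N6-C7 forms. The bond O4-C7 breaks. The step drawn here, read from left to right, is a 1,5-shift of an acyl group from oxygen to nitrogen.

Reactant and product hold the same atoms, with one molecule on each side, and neither bears a formal charge. The reactant is an open chain in which O4, C3, C1, C5 and N6 stand in a row. C3 carries the tert-butyl group and is joined to O4 by a single bond and to C1 by a double bond. C1 and C5 each carry one hydrogen and are joined to each other by a single bond. C5 is doubly bonded to N6, whose one other neighbour is a methyl group. O4 has two neighbours, C3 and C7. C7 is the carbon of an acetyl group: it bears a methyl group and a doubly bonded oxygen atom, so O4 is the single-bonded oxygen of an ester group. As drawn, O4 and C5 stand on the same side of the C1-C3 double bond, and the methyl group on N6 stands opposite C1 across the N6-C5 double bond.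

Four further bonds of the chain change their order. C3-O4 rises to a double bond, and C1-C3 drops to a single bond. C5-C1 rises to a double bond, and N6-C5 drops to a single bond. The tert-butyl group on C3 and the methyl groups on N6 and C7 take part in none of these changes.

The product is an open chain with two new functions. N6 now bears C5, C7 and its methyl group through three single bonds, which makes it the nitrogen of an amide. C3 is now a ketone carbon with O4 as its carbonyl oxygen, and the new C5-C1 double bond is drawn with C3 and N6 on the same side.

Both barriers count from the reactant at its lowest located minimum, at B3LYP-D3(BJ)/def2-SVP, with geometries and harmonic frequencies of that level, as an ideal gas at 298.15 K and 1 atm; in this class one molecule passes through the saddle point. The Gibbs free energy of activation is the electronic barrier plus the changes in zero-point energy and thermal enthalpy, plus the entropy term, which is minus the temperature times the change in entropy. This reaction's barrier: 7.4 kcal/mol in electronic energy, 8.7 kcal/mol in free energy; the correction is +1.3 kcal/mol. The entropy term alone comes to +2.0 kcal/mol: a single molecule keeps its translation and nearly all its rotation on the way to the saddle point. Four in five of 96 counted reactions of the class show a correction from +1.2 kcal/mol to +2.5 kcal/mol, median +2.0 kcal/mol; here it lies inside that range. For a further reaction of the class: its electronic barrier plus 2.0 kcal/mol, margin 0.8 kcal/mol: enough in at least four of five counted reactions. This reaction's own sum, 9.4 kcal/mol, misses the computed 8.7 kcal/mol by 0.7 kcal/mol: inside the margin.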